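A: Start from the drawing, `N[C:3](O)([CH:6]=O)[CH3:7]`. C3 is a saturated carbon with four different groups on it: an amino group, a hydroxyl group, the formyl carbon C6 and the methyl carbon C7, which carries H7.

B: And the products?

A: `N[C:3](O)=[CH2:7]` and `O=[CH2:6]`. C3-C6 breaks and C7-H7 breaks. C6-H7 forms. C3-C7 rises to a double bond. The reacting atoms H7, C7, C3 and C6 make a ring of four atoms at the transition state.

B: What would someone say who had only these structures in hand?

A: A forecaster tried just that. The forecaster reasoned that the amino and hydroxyl groups on C3 would take up the positive character left as the formyl carbon departs. It reasoned that this should make the carbon-carbon cleavage the cheap part. The hydrogen transfer across a ring of four atoms was expected to be the costly part, so the barrier should stay high all the same.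

B: And the sequence it drew from that?

A: The forecaster expected C3-C6 to stretch first, with H7 expected to swing over to C6 only afterwards. The transition state should therefore come late, and the path should show two distinguishable stages over its single transition state.

B: Then let us walk the path. Conventions before anything else.

A: For what comes now, the level is B3LYP-D3(BJ)/def2-SVP in the gas phase and the energies are given in electronic energy, unless something else is named; a barrier is counted from the minimum at the reactant end of the path. Also, by bond order is meant the Wiberg bond order in the IAO basis.

B: Take a point on the reactant side of the top. Where does H7 stand between its two carbons there, and how long is the bond to the formyl carbon?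

A: In the calculation, at 27% of the stretch of the path in which the bonds change the electronic energy at B3LYP-D3(BJ)/def2-SVP in the gas phase is 58.9 kcal/mol above the minimum at the reactant end of the path, with C6-H7 at 1.44 Å (bond order 0.26), C7-H7 at 1.27 Å (0.64), C3-C6 at 1.65 Å (0.80).

B: Which of the bonds reaches its midpoint where?

A: For the hydrogen leaving the methyl carbon, C7-H7 is half changed at 34% of the stretch of the path in which the bonds change. For the carbon-carbon bond, C3-C6 is half changed at 54% of that stretch.

B: That bears on the forecaster's sequence.

A: On the sequence, the blind forecast that C3-C6 would change before C7-H7 along the path does not hold: along the path C3-C6 lags behind C7-H7. Along the path C6-H7 changes before C3-C6.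

B: Where along this stretch is the top?

A: The computed path shows that the transition state lies at 43% of the stretch of the path in which the bonds change. Regarding its position, the blind forecast that the transition state would be late does not hold: judged by how far the bond changes have come, the transition state is central.

B: How high is the top?

A: The path itself has a 73.7 kcal/mol barrier in electronic energy above the minimum at the reactant end of the path at B3LYP-D3(BJ)/def2-SVP in the gas phase. A single-point energy on the same geometries yields a 75.7 kcal/mol barrier in electronic energy above the minimum at the reactant end of the path at ωB97M-V/def2-TZVP//B3LYP-D3(BJ)/def2-SVP in the gas phase.

B: And against the estimate?

A: The blind forecast of 60.0 kcal/mol for the barrier in electronic energy above the minimum at the reactant end of the path at B3LYP-D3(BJ)/def2-SVP in the gas phase lies 13.7 kcal/mol under the calculated value.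

B: Does the profile divide anywhere?

A: For the form of the path, the blind forecast that the path would run in two stages does not hold: the path has a single stage.

B: Finish at the product end. What is left between C3 and the formyl carbon there, and where is H7?

A: Close to the end of the stretch, at 95% of the stretch of the path in which the bonds change the electronic energy at B3LYP-D3(BJ)/def2-SVP in the gas phase is 39.2 kcal/mol above the minimum at the reactant end of the path, with C6-H7 at 1.11 Å (bond order 0.90), C7-H7 at 2.25 Å (0.00), C3-C6 at 2.19 Å (0.14).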